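`C(O)(=O)[C@H](C)Oc1ccc(cc1)Oc1nc2c(c(ccc2)Cl)[n:4]c1.[Br:8][CH2:7]c1ccc(F)cc1`

The bonds at stake are N4-C7 and C7-Br8, in the reaction as drawn: `C(O)(=O)[C@H](C)Oc1ccc(cc1)Oc1nc2c(c(ccc2)Cl)[n:4]c1.[Br:8][CH2:7]c1ccc(F)cc1>>O(c1ccc(Oc2nc3cccc(Cl)c3[n+:4](c2)[CH2:7]c2ccc(cc2)F)cc1)[C@H](C(O)=O)C.[Br-:8]`. Between the substrate and the fluorobenzyl bromide, N4-C7 forms and C7-Br8 breaks. N4 is a ring nitrogen of the substrate, C7 is the methylene carbon of the fluorobenzyl bromide, and in the product N4 carries a positive formal charge beside a bromide ion. The change drawn is an SN2 attack on an alkyl halide by a pyridine-type nitrogen.

How high is the barrier of this step, and is there one number to quote for it? Counting starts at the separated molecules, with gas-phase electronic energy, unless said otherwise. The origin of both energies and geometries is the neural network potential OrbMol v2. The step then faces a barrier of 36.7 kcal/mol in electronic energy above the separated molecules. The barrier belongs to a single starting conformer.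

Does that figure stay put when the kind of energy changes? The treatment of low modes after Grimme gives each vibration an entropy between that of a harmonic oscillator and that of a free rotor, closer to the rotor the softer the vibration, while zero-point energy and enthalpy stay harmonic. In free energy (Grimme's treatment of low modes, 298 K, 1 atm), the barrier counted from the isolated molecules is 15.0 kcal/mol higher than in electronic energy. In this kind of energy the step faces a barrier of 51.7 kcal/mol in free energy above the separate molecules.

From where is the barrier counted? The two partners offer a second zero, and the open question is how far it lies from the first. In electronic energy this step shows a barrier of 48.6 kcal/mol in electronic energy above the complex of both partners. From the complex of the two partners the electronic barrier is 11.9 kcal/mol higher than from the separate molecules. In free energy the same zero gives a barrier of 47.8 kcal/mol in free energy above the complex of both partners. The potential was built to copy ωB97M-V in def2-TZVPD.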